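Let us start with what the drawing itself tells us, and put up the first reactant with its atoms numbered: `C[C-:3]([CH:7]=[CH2:5])[N+:8]#[C:1]c1ccc(C#N)cc1`. C1 carries the 4-cyanophenyl group and is joined by a triple bond to N8, which has a formal positive charge. N8 is bonded to C3, which has a formal negative charge and bears two groups: a methyl group and a vinyl group made of C7 and its terminal methylene carbon C5. Next to it we write the second reactant: `CCC[C:1]#[N+:8][C-:3](C)[CH:7]=[CH2:5]`. Here C1 carries a propyl group, and the rest of the drawing is unchanged.

Now the step itself, for the 4-cyanophenyl member: `C[C-:3]([CH:7]=[CH2:5])[N+:8]#[C:1]c1ccc(C#N)cc1>>C[C:3]1=[CH:7][CH2:5][C:1](c2ccc(C#N)cc2)=[N:8]1`. The one new bond is C1-C5. The product as drawn holds a five-membered ring. In that product C3-C7 rises to a double bond, C7-C5 drops to a single bond and C1-N8 drops from a triple to a double bond. The group that differs sits directly on C1, one of the two atoms that gain the new bond, and the methyl and vinyl groups on the other side of N8 are common to both reactants.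

What does the swap from the 4-cyanophenyl group to the propyl group do to the barrier, and how far does it reach into the charges on the reacting atoms? Where does the step end in each case?

One convention for the board: what follows is electronic energy at ωB97M-V/def2-TZVP on geometries from B3LYP-D3(BJ)/def2-SVP in the gas phase, with each barrier counted from the reactant at its lowest located minimum, wherever nothing else is named. With that settled, we turn to the barrier. Going from the 4-cyanophenyl member to the propyl member raises the barrier in electronic energy above the reactant at its lowest located minimum at ωB97M-V/def2-TZVP//B3LYP-D3(BJ)/def2-SVP in the gas phase by 1.3 kcal/mol, from 9.1 kcal/mol to 10.4 kcal/mol.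

Each member now gets a look at its own transition state, and for the terms we use there, by bond order is meant the Wiberg bond order in the IAO basis, by charge the IAO charge, at B3LYP-D3(BJ)/def2-SVP. Where along the path does each saddle point stand? The transition state is early in both members.

The new bond joins C1 and C5, and we begin at C1, the atom that bears the changed group. The calculation places 0.02 e on C1 at the transition state of the 4-cyanophenyl member, against 0.04 e on C1 at the transition state of the propyl member. Now the other end of the new bond, the methylene carbon. The charge on C5 at the transition state of the 4-cyanophenyl member, -0.31 e, and that at the transition state of the propyl member, -0.33 e, are about the same.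

Then the end of the path, once the ring has closed. The reaction energy in electronic energy between the reactant and the product, each at its lowest located minimum at ωB97M-V/def2-TZVP//B3LYP-D3(BJ)/def2-SVP in the gas phase for the propyl member, -51.6 kcal/mol, is higher than that for the 4-cyanophenyl member, -53.2 kcal/mol.

And the same two barriers from the method behind the geometries? The barrier in electronic energy above the reactant at its lowest located minimum at B3LYP-D3(BJ)/def2-SVP in the gas phase for the 4-cyanophenyl member, 11.6 kcal/mol, is lower than that for the propyl member, 12.8 kcal/mol.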